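I start with the drawing: `CN=[C:3]=[N:8]C.[O:9]=[CH:5][OH:7]>>C/N=[C:3](/[NH:8]C)[O:9][CH:5]=[O:7]`. The forecaster thought at once of a cyclic arrangement of the reacting atoms. As drawn, from left to right, this step is an addition of a carboxylic acid to a carbodiimide over a ring of six, giving the O-acylisourea. Partner A is `CN=[C:3]=[N:8]C`, which bears C3 and N8, and partner B is `[O:9]=[CH:5][OH:7]`, which bears H7, C5, O7 and O9.

I read the structures before anything else. C3 is the central carbon of partner A. It has a double bond to N8 on one side and a double bond to the other nitrogen on the other. Each nitrogen bears a methyl group. In partner B, both oxygens are bonded to C5. H7 sits on O7, and O9 is the carbonyl oxygen. C5 also bears a hydrogen of its own, and that hydrogen takes no part.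

Now the changes, one at a time. N8-H7 forms. C3-O9 forms. O7-H7 breaks. C5-O7 rises to a double bond. O9-C5 drops to a single bond. N8-C3 drops to a single bond. In the product, O9 bridges C3 and C5, and O7 ends as a carbonyl oxygen on C5. C3 keeps its double bond to the other nitrogen. I commit to that reading and go on.

Next comes the forecaster's line of thought. The forecaster pictured H7 passing from O7 to N8 while O9 attacked C3. It reasoned that the cycle would close through C5. It thought this would avoid a smaller cycle. It judged such a relay the favourable route for an uncatalysed addition. The forecaster argued that the two flanking nitrogens would make C3 electrophilic. It assumed that N8 would be a reasonable proton acceptor. It expected the simple acid to approach freely. It expected the product to lie downhill, and it reasoned that this would pull the transition state toward a balanced geometry. It pictured H7 roughly between O7 and N8, and it expected H7 to stay closer to O7. It concluded that the step would be concerted with a central transition state. It guessed a barrier for that step and a length for each of the two bonds to H7.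

I leave that reasoning now and go to the calculation, one item at a time. I want three things in turn: the height of the climb, the distances around the moving hydrogen, and the look of the saddle point.

The height comes now. Barriers are counted from the separated molecules; unless something else is named they are given in electronic energy, in the gas phase, at M06-2X/def2-TZVP//B3LYP-D3(BJ)/def2-SVP. The calculation gives a barrier of 7.2 kcal/mol in electronic energy above the separated molecules at M06-2X/def2-TZVP//B3LYP-D3(BJ)/def2-SVP in the gas phase. The blind forecast of 17.0 kcal/mol for the barrier in electronic energy above the separated molecules at M06-2X/def2-TZVP//B3LYP-D3(BJ)/def2-SVP in the gas phase was 9.8 kcal/mol too high. For the two ends of the step I take a reaction energy in electronic energy between the separate, relaxed molecules of the two sides at M06-2X/def2-TZVP//B3LYP-D3(BJ)/def2-SVP in the gas phase that comes to -17.6 kcal/mol.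

Now the hydrogen, starting from the bond it leaves. The path opens with O7-H7 measuring 1.01 Å at the reactant end of the path. The optimised structure then has O7-H7 measuring 1.37 Å at the transition state. The forecast of 1.18 Å for O7-H7 was 0.19 Å too short.

I cross to the receiving side. The saddle point has N8-H7 measuring 1.15 Å. The forecast of 1.30 Å for N8-H7 was 0.15 Å too long. The path closes with N8-H7 measuring 1.02 Å at the product end of the path.

That leaves the new carbon-oxygen contact. The saddle point has C3-O9 measuring 2.13 Å at the transition state, and the path ends with C3-O9 measuring 1.42 Å at the product end of the path.

What moves at the saddle point? The structure carries a single imaginary frequency of 491i cm-1. Of the stretching of the three forming and breaking bonds in the imaginary mode, O7-H7 makes up 56%. Of the stretching of the three forming and breaking bonds in the imaginary mode, N8-H7 makes up 28%. Of the stretching of the three forming and breaking bonds in the imaginary mode, C3-O9 makes up 16%.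

How far has each bond come? Bond orders are Wiberg bond orders in the IAO basis and charges are IAO charges, at B3LYP-D3(BJ)/def2-SVP. O7-H7 has covered 62% of the way to its product bond order at the transition state. N8-H7 has covered 61% of the way to its product bond order. O7-H7 and N8-H7 are about equally far along at the transition state. C3-O9 has covered 24% of the way to its product bond order at the transition state. I set two of the bonds side by side: the bond order of C3-O9 at the transition state, 0.21, is smaller than that of N8-H7, 0.57. I check the charge as well. Partner A has given up 0.25 e of charge at the transition state, and partner B has taken up 0.25 e of charge at the transition state.

I turn to the sequence. Along the path O7-H7 and N8-H7 change together, and along the path O7-H7 changes before C3-O9. The path has a single stage. The saddle point shows a synchronicity of 0.74 at the transition state. On average the three forming and breaking bonds stand at 49% of their change in bond order at the transition state. The blind forecast that the transition state would be central holds: this is a central transition state.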